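`O=[C:8]=[CH:7]Cl.Clc1ccccc1[CH:3]=[O:5]>>O=[C:8]1[C@H:7](Cl)[C@@H:3](c2ccccc2Cl)[O:5]1`

`O=[C:8]=[CH:7]Cl.FC(F)(F)c1cccc([CH:3]=[O:5])c1>>O=[C:8]1[C@H:7](Cl)[C@@H:3](c2cccc(C(F)(F)F)c2)[O:5]1`

Read from left to right, both reactions drawn here are of one class: each is a [2+2] cycloaddition of a ketene with a carbonyl compound to a beta-lactone.

What stays the same in the 2-chlorophenyl member and the 3-(trifluoromethyl)phenyl member is the ketene, chloroketene: C8 carries the terminal oxygen and is doubly bonded to C7, and C7 carries one hydrogen and one chlorine. The partner in each member is an aromatic aldehyde, whose formyl carbon C3 is doubly bonded to O5 and singly bonded to a benzene ring. The same labelled atoms react in both members. The bond C7-C3 forms, and the bond C8-O5 forms. C7-C8 drops to a single bond, and C3-O5 drops to a single bond; as drawn, no bond breaks outright. The group that is changed is the aryl group on C3, an atom that gains a bond: it is 2-chlorophenyl in one member and 3-(trifluoromethyl)phenyl in the other. In the 2-chlorophenyl member, chlorine stands on the ring carbon next to the one bonded to C3. In the 3-(trifluoromethyl)phenyl member, the trifluoromethyl group stands one ring carbon beyond that position. Each product is a beta-lactone with a four-membered ring of three carbons and one oxygen. In it, C8 keeps its exocyclic oxygen, C7 bears hydrogen and chlorine, C3 bears hydrogen and the aryl group, and both C7 and C3 are drawn as stereocentres.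

Two barriers that lie 1.0 kcal/mol or less apart count as too close to call; either member's barrier starts from the separated molecules; no structure is optimised anew in the solvent model: the geometries are the gas-phase ones; electronic energy and the level B3LYP-D3(BJ)/def2-SVP apply to every barrier here.

In the gas phase the barrier is 8.5 kcal/mol for the 2-chlorophenyl member and 9.8 kcal/mol for the 3-(trifluoromethyl)phenyl member: the two lie 1.3 kcal/mol apart, and the 2-chlorophenyl member has the lower barrier.

The 2-chlorophenyl member comes to a barrier of 7.4 kcal/mol in a conductor-like polarizable continuum model of toluene, the 3-(trifluoromethyl)phenyl member to one of 8.7 kcal/mol: the 2-chlorophenyl member has the lower barrier, by 1.3 kcal/mol.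

The 2-chlorophenyl member's barrier moves by -1.1 kcal/mol from the gas phase to the conductor-like model of toluene, the 3-(trifluoromethyl)phenyl member's by -1.1 kcal/mol; the gap, the 3-(trifluoromethyl)phenyl member's barrier less the 2-chlorophenyl member's, stays at +1.3 kcal/mol: unchanged to the tenth.

Over 458 counted pairs, made of 356 reactions of this class, the sizes of the moves have these medians: 0.5 kcal/mol for a barrier, 0.3 kcal/mol for a gap; for eight of ten gaps the move is 0.7 kcal/mol or less; the order that is called in the gas phase, in 335 pairs, stands in the conductor-like model of toluene in 318, is turned round in none and is too close to call in 17; the count takes in this pair too.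

Should a further pair of this class come up, take the gap in the gas phase as the estimate of the gap in the conductor-like model of toluene, usually to within 0.7 kcal/mol; against a gap's 0.3 kcal/mol, a barrier's own median move is 0.5 kcal/mol: more, but not twice as much; how true the continuum model is lies outside these numbers.

For this pair the gap's move is 0.0 kcal/mol: within the 0.7 kcal/mol that covers eight cases of ten; the pair's order holds: the 2-chlorophenyl member has the lower barrier in the gas phase and in the conductor-like model of toluene.

How often such an estimate holds was counted on some computed cases of the class; for further cases it may hold less often.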